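`C[C-:8]([CH:4]=[CH2:7])[N+:5]#[C:2]c1c(F)c(F)c(F)c(F)c1F`

Bonds to make and break, for my own later reference. C2-C7 forms, and it is the one new bond in the drawing; no bond is drawn as breaking outright. C8-C4 rises to a double bond. C4-C7 drops to a single bond. C8-N5 is drawn as a single bond on both sides. The reaction as drawn: `C[C-:8]([CH:4]=[CH2:7])[N+:5]#[C:2]c1c(F)c(F)c(F)c(F)c1F>>C[C:8]1=[CH:4][CH2:7][C:2](c2c(F)c(F)c(F)c(F)c2F)=[N:5]1`. As drawn, from left to right, this step is a 1,5-electrocyclisation of a C-vinyl nitrile ylide.

Reading the left side atom by atom: C8 carries the methyl group and the formal negative charge, and it is bonded to C4 and to N5. C4 and C7 make up the vinyl unit, with C7 as its methylene end. N5 carries the formal positive charge and a triple bond to C2, and C2 carries the pentafluorophenyl group. On the right side the ring runs C8, C4, C7, C2, N5 and back to C8. On the right side N5 and C2 share a double bond. The product as drawn has a five-membered ring and no formal charges. C7 has two hydrogens on both sides, and C4 has one hydrogen on both sides. The methyl group and the pentafluorophenyl group are drawn alike on both sides.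

Conventions for the rest: energies are given in electronic energy at B3LYP-D3(BJ)/def2-SVP in the gas phase and a barrier is counted from the minimum at the reactant end of the path, unless something else is named. Also, by bond order is meant the Wiberg bond order in the IAO basis.

Now the path from the reactant end. Where does the transition state lie? 35% of the stretch of the path in which the bonds change lies before the transition state. Along the path the bonds change in one stage. The atoms to watch there are C2 and C7. Once 35% of the stretch of the path in which the bonds change lies behind, the electronic energy at B3LYP-D3(BJ)/def2-SVP in the gas phase has come to 11.2 kcal/mol above the minimum at the reactant end of the path; C2-C7 measures 2.43 Å (bond order 0.31).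

How high is the barrier? The calculation finds a barrier that comes to 11.2 kcal/mol in electronic energy above the minimum at the reactant end of the path at B3LYP-D3(BJ)/def2-SVP in the gas phase. Beside it stands a barrier that comes to 8.7 kcal/mol in electronic energy above the minimum at the reactant end of the path at ωB97M-V/def2-TZVP//B3LYP-D3(BJ)/def2-SVP in the gas phase.

How far has the bond change come at the transition state? Judged by how far the bond change has come at the transition state, 25% (under 40% early, over 60% late), the transition state is early; the per cent of the stretch says where it lies on the way, which is another measure. And where on the path does C2-C7 reach the middle of its change? C2-C7 is half changed at 54% of the stretch of the path in which the bonds change.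

The atoms to look at once more are C2 and C7. Once 98% of the stretch of the path in which the bonds change lies behind, the electronic energy at B3LYP-D3(BJ)/def2-SVP in the gas phase has come to 27.1 kcal/mol below the minimum at the reactant end of the path; C2-C7 measures 1.65 Å (bond order 0.95). At 98% of that stretch the path is not yet at its end: the energy there lies 16.2 kcal/mol above the minimum at the product end of the path. For the whole step there is a reaction energy of -43.3 kcal/mol in electronic energy between the minima at the two ends of the path at B3LYP-D3(BJ)/def2-SVP in the gas phase. On the same geometries the more reliable ωB97M-V/def2-TZVP gives this step a reaction energy of -51.0 kcal/mol.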